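`Br/[CH:7]=[CH:4]/[CH:8]=[CH2:6].CC(=O)OC[CH:5]=[O:1]>>CC(=O)OC[C@H:5]1[C@@H:7](Br)[CH:4]=[CH:8][CH2:6][O:1]1`

`[CH2:7]=[CH:4][CH:8]=[CH2:6].CC(=O)OC[CH:5]=[O:1]>>CC(=O)OC[C@@H:5]1[CH2:7][CH:4]=[CH:8][CH2:6][O:1]1`

One class holds both reactions shown: taken from left to right as drawn, either one is a hetero-Diels-Alder reaction of a diene with a heterodienophile.

One atom tells the two reactions apart: C7, an end of the diene, carries a bromine in the bromo member and a hydrogen in the hydrogen member. The left-hand side of each reaction holds two molecules: the open-chain diene, running from C7 through C4 and C8 to C6, and an aldehyde with C5 double-bonded to O1 and an acetoxymethyl group on C5. The right-hand side holds one molecule, a six-membered ring of O1, C5, C7, C4, C8 and C6. This ring has two bonds that the left-hand side lacks: C7-C5 forms, and C6-O1 forms. Three double bonds are gone: C7-C4 drops to a single bond, C8-C6 drops to a single bond, and C5-O1 drops to a single bond. C4-C8 rises to a double bond. The changed group stands directly on an atom whose bonds change. On the left-hand side, the bromine is on C7, a carbon of the C7-C4 double bond. On the right-hand side, it is on C7 as a ring carbon, joined to C5 by the new bond. The hydrogen member has a hydrogen in that place on both sides.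

Gas phase and electronic energy are common to the four reaction energies; at neither level is a structure relaxed again: reactants and products stand as optimised at B3LYP-D3(BJ)/def2-SVP; lower means more negative or less positive, and a lower member is named only where the two differ by more than 1.0 kcal/mol; either member's reaction energy is a difference between the separate, relaxed molecules of the two sides: right-hand side less left-hand side.

At B3LYP-D3(BJ)/def2-SVP the reaction energy of the bromo member is -29.6 kcal/mol and that of the hydrogen member -28.8 kcal/mol; the two differ by 0.8 kcal/mol: too close to call.

The reaction energies at ωB97M-V/def2-TZVP are -29.8 kcal/mol (the bromo member) and -27.8 kcal/mol (the hydrogen member); the difference comes to 2.0 kcal/mol, and the lower value belongs to the bromo member.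

Subtracting the bromo member's reaction energy from the hydrogen member's gives the energy of a formal exchange: the hydrogen member's reaction forwards, the bromo member's backwards.

As the level changes, the bromo member's reaction energy shifts by -0.2 kcal/mol, the hydrogen member's by +1.0 kcal/mol; the difference between the two changes by 1.2 kcal/mol, from +0.8 kcal/mol to +2.0 kcal/mol.

From 1,358 reactions of this class 1,499 pairs were formed and counted: by size, reaction energies shift by 1.3 kcal/mol in the median and differences change by 0.5 kcal/mol; eight in ten differences change by no more than 1.3 kcal/mol; for the 1,075 pairs that can be ranked at B3LYP-D3(BJ)/def2-SVP, the ranking at ωB97M-V/def2-TZVP is the same in 960, reversed in 2 and too close to call in 113; this pair is one of the pairs counted for the class.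

If a further pair from the class is to be judged, take the difference as it stands at B3LYP-D3(BJ)/def2-SVP and use that value at ωB97M-V/def2-TZVP: eight pairs out of ten stay within 1.3 kcal/mol; of the 1,075 ranked pairs the ranking survives in 960; for a single reaction energy the median shift is 1.3 kcal/mol: at least twice a difference's 0.5 kcal/mol; agreement between the two settings is counted; the accuracy of either level is a separate matter.

The rule, applied to this pair, misses by 1.2 kcal/mol, within the 1.3 kcal/mol allowed; the call is too close at B3LYP-D3(BJ)/def2-SVP; at ωB97M-V/def2-TZVP the lower reaction energy belongs to the bromo member.

How often such an estimate holds was counted on some computed cases of the class; for further cases it may hold less often.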